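I start where the forecaster started. The forecaster could see the structures, the bonds that change, the level and the medium. It could see no number of the calculation. I take the same view of the step: `CC(C)/[C:8](C)=[S+:4]/[O-:2].COC(=O)[CH:5]=[CH2:9]>>COC(=O)[C@H:5]1[O:2][S:4][C@@:8](C)(C(C)C)[CH2:9]1`.

As drawn, from left to right, this step is a 1,3-dipolar cycloaddition of a sulfine (a thiocarbonyl oxide) to an alkene.

Partner A is `C/[C:8](=[S+:4]\[O-:2])C(C)C`, which bears O2, S4 and C8, and partner B is `[CH2:9]=[CH:5]C(=O)OC`, which bears C5 and C9.

I read the atoms. C8 carries a methyl group and an isopropyl group, and it is double-bonded to S4. S4 bears a formal positive charge, and O2 bears a formal negative one. C5 bears the ester group. C9 is the methylene end, and a double bond joins it to C5. Two bonds form, C8-C9 and O2-C5. In the product, S4 stays bonded to C8 and O2, and a ring of five atoms closes. That much I can commit to from the drawing.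

Now the forecaster's reasoning. The forecaster judged sulfines to be moderate dipoles. It reasoned that the two alkyl groups on C8 would raise the cost of bringing C9 into bonding distance. The forecaster thought that partner B would be a good electron-poor partner. It expected a barrier from the balance of these two points. The forecaster reasoned that the step should be distinctly exothermic because two strong sigma bonds would form. It expected the transition state to be reached while both forming bonds were still long. The forecaster expected O2-C5 to be noticeably longer than C8-C9 there. That should place the transition state on the early side of the path.

I go to the geometry. Take C8-C9. The path ends with C8-C9 measuring 1.56 Å at the product end of the path, and the saddle point has C8-C9 measuring 2.06 Å at the transition state. The forecast of 2.20 Å for C8-C9 is 0.14 Å longer than the calculated value and counts as a hit.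

Next, O2-C5. The path ends with O2-C5 measuring 1.41 Å at the product end of the path, and the saddle point has O2-C5 measuring 2.29 Å at the transition state. The forecast of 2.45 Å for O2-C5 is 0.16 Å longer than the calculated value.

I move on to the energies. The level is ωB97M-V/def2-TZVP//B3LYP-D3(BJ)/def2-SVP in the gas phase and the energies are given in electronic energy, unless something else is named; a barrier is counted from the separated molecules. For the two ends of the path, the calculation has a reaction energy in electronic energy between the separate, relaxed molecules of the two sides at ωB97M-V/def2-TZVP//B3LYP-D3(BJ)/def2-SVP in the gas phase that comes to -28.2 kcal/mol. Now the climb itself. With the saddle point and the minima on both sides kept as optimised at B3LYP-D3(BJ)/def2-SVP, the barrier in electronic energy above the separated molecules in the gas phase comes to 7.9 kcal/mol at B3LYP-D3(BJ)/def2-SVP, 18.9 kcal/mol at B3LYP/6-31G(d), 8.1 kcal/mol at B3LYP-D3(BJ)/6-31G(d), 17.9 kcal/mol at B3LYP-D3(BJ)/def2-TZVP and 19.4 kcal/mol at ωB97M-V/def2-TZVP. The blind forecast of 17.0 kcal/mol for the barrier in electronic energy above the separated molecules at ωB97M-V/def2-TZVP//B3LYP-D3(BJ)/def2-SVP in the gas phase lies 2.4 kcal/mol under the calculated value.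

What does the climb cost each partner? The electronic distortion energy of partner A at B3LYP-D3(BJ)/def2-SVP in the gas phase, 21.5 kcal/mol, is larger than that of partner B, 9.4 kcal/mol. Against that stands an electronic interaction energy of -23.0 kcal/mol between the two distorted partners at the transition state at B3LYP-D3(BJ)/def2-SVP in the gas phase. And which orbital pair lies closer? The gap from the HOMO of partner A to the LUMO of partner B at B3LYP-D3(BJ)/def2-SVP, 4.9 eV, is smaller than the gap from the HOMO of partner B to the LUMO of partner A at B3LYP-D3(BJ)/def2-SVP, 5.9 eV.

One question remains: where the saddle point stands on the path. Charges are IAO charges and bond orders are Wiberg bond orders in the IAO basis, at B3LYP-D3(BJ)/def2-SVP. The optimised structure has a C8-C9 bond order of 0.49 at the transition state and an O2-C5 bond order of 0.26. It also carries a single imaginary frequency of 389i cm-1. Of the stretching of the two forming bonds in the imaginary mode, C8-C9 makes up 72%. I turn from the mode to the progress of each bond. C8-C9 has covered 50% of the way to its product bond order at the transition state, and O2-C5 has covered 26% of the way to its product bond order. On average the two forming bonds stand at 38% of their change in bond order. The blind forecast that the transition state would be early holds: the transition state is early.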